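`CC(C)(C)/[C:3](=[CH:7]/[O:2][C:1](C)=O)[C:6](C)=[O:8]>>CC(C)(C)/[C:3]([CH:7]=[O:2])=[C:6](\C)[O:8][C:1](C)=O`

`C[C:1](=O)[O:2]/[CH:7]=[C:3](/CC#N)[C:6](C)=[O:8]>>C[C:1](=O)[O:8]/[C:6](C)=[C:3](/CC#N)[CH:7]=[O:2]`

Read from left to right, both reactions drawn here are of one class: each is a 1,5-shift of an acyl group between the two oxygens of an enol ester of a 1,3-dicarbonyl compound.

One group separates these two substrates: C3 carries a tert-butyl group in the tert-butyl member and a cyanomethyl group, a methylene bearing a cyano group, in the cyanomethyl member. The rest of the skeleton is the same. Each starting material holds an enol ester and a ketone in one molecule. C7 carries one hydrogen and O2, and O2 carries the acetyl group, whose carbonyl carbon is C1. C7 is double-bonded to C3, and C3 is also bonded to C6, the ketone carbon, which holds a methyl group and the carbonyl oxygen O8. In both reactions the acetyl group changes oxygens: O8-C1 forms and O2-C1 breaks. Along the chain between the two oxygens, C7-O2 rises to a double bond, C3-C7 drops to a single bond, C6-C3 rises to a double bond and O8-C6 drops to a single bond. C3 is the middle atom of that chain, two bonds from O2 and two bonds from O8, and it stands on neither the bond that forms nor the bond that breaks. Each product is an aldehyde at C7 and an enol ester at C6, with the acetyl group on O8.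

Either member's barrier starts from the reactant at its lowest located minimum; the kind of energy and the medium stay the same throughout: electronic energy, in the gas phase; each structure is the one optimised at B3LYP-D3(BJ)/def2-SVP, whatever the level of its energy; which barrier is the lower is said only for gaps over 1.0 kcal/mol.

The barriers at B3LYP-D3(BJ)/def2-SVP are 20.0 kcal/mol for the tert-butyl member and 18.0 kcal/mol for the cyanomethyl member; the gap is 2.0 kcal/mol, and the lower barrier is the cyanomethyl member's.

For the tert-butyl member the barrier at B3LYP-D3(BJ)/def2-TZVP is 20.4 kcal/mol, for the cyanomethyl member it is 17.9 kcal/mol; the gap is 2.5 kcal/mol, and the lower barrier is the cyanomethyl member's.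

The barriers move by +0.4 kcal/mol for the tert-butyl member and by -0.1 kcal/mol for the cyanomethyl member between B3LYP-D3(BJ)/def2-SVP and B3LYP-D3(BJ)/def2-TZVP; the gap, the cyanomethyl member's barrier less the tert-butyl member's, goes from -2.0 kcal/mol to -2.5 kcal/mol: a move of 0.5 kcal/mol.

Over 311 counted pairs, made of 235 reactions of this class, barriers move by 0.3 kcal/mol in the median, gaps by 0.3 kcal/mol, each taken without its sign; in eight of ten pairs the gap moves by 0.7 kcal/mol at most; where the gap is called at B3LYP-D3(BJ)/def2-SVP, in 175 pairs, the order holds at B3LYP-D3(BJ)/def2-TZVP in 144, turns in none and is too close to call in 31; the count holds this pair too.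

Should a further pair of this class come up, the estimate of the gap at B3LYP-D3(BJ)/def2-TZVP is the gap at B3LYP-D3(BJ)/def2-SVP, to within 0.7 kcal/mol in eight cases of ten; a barrier by itself moves by 0.3 kcal/mol in the median, no further than a gap (0.3 kcal/mol); these numbers leave aside how near either level comes to the truth.

With 0.5 kcal/mol, the move of this pair's gap lies within the 0.7 kcal/mol that eight of ten keep; the cyanomethyl member has the lower barrier at B3LYP-D3(BJ)/def2-SVP and at B3LYP-D3(BJ)/def2-TZVP alike: the order holds.

How often such an estimate holds was counted on some computed cases of the class; for further cases it may hold less often.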